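`FC(F)(F)O[C:6]1=[CH:5][CH2:4]O[CH2:8]1`

Start with what sits at the reacting carbons as drawn: C4 and C8 are both methylene carbons bonded to the ring oxygen. C8 has C6 as its other neighbour, and C6 bears the trifluoromethoxy group through that group's oxygen; C4 has C5 as its other neighbour, and C5 bears one hydrogen. The step as drawn is `FC(F)(F)O[C:6]1=[CH:5][CH2:4]O[CH2:8]1>>FC(F)(F)O[c:6]1[cH:5][cH:4]o[cH:8]1.[H][H]`. The step drawn here, read from left to right, is a loss of dihydrogen from a five-membered ring (a 1,4-elimination across the ring). The left side holds one molecule, `FC(F)(F)O[C:6]1=[CH:5][CH2:4]O[CH2:8]1`, a dihydrofuran with its ring double bond between C5 and C6. The right side holds two: the furan `FC(F)(F)O[c:6]1[cH:5][cH:4]o[cH:8]1` and dihydrogen, `[H][H]`. H4-H8 is the new bond, joining a hydrogen from C4 to a hydrogen from C8. C4-H4 and C8-H8 break, and each of these two carbons ends up with a single hydrogen. Inside the ring, C5-C6 drops to a single bond in the furan written with alternating bonds. C4-C5 rises to a double bond, and C6-C8 rises to a double bond. By reaction energy is meant the difference between the separate, relaxed molecules of the two sides; electronic energies in the gas phase are used throughout; one set of geometries, optimised at B3LYP-D3(BJ)/def2-SVP, serves both levels. This step's reaction energy is 14.4 kcal/mol at B3LYP/def2-SVP and 15.7 kcal/mol at B3LYP-D3(BJ)/def2-SVP: a shift of +1.3 kcal/mol. For this class (210 counted steps), the same change of level shifts the reaction energy by +1.7 kcal/mol in the median, by +1.4 kcal/mol to +2.1 kcal/mol in eight of ten; this step is among those counted and lies under that span. With a further step of this class in hand, the estimate of the reaction energy at B3LYP-D3(BJ)/def2-SVP is the value at B3LYP/def2-SVP plus 1.7 kcal/mol, usually to within 0.4 kcal/mol, as far as that span reaches from the median; what the margin covers is the shift's spread among the counted steps, not the error of either level. Worked on this step, 14.4 kcal/mol plus 1.7 kcal/mol makes 16.1 kcal/mol; the value computed at B3LYP-D3(BJ)/def2-SVP is 15.7 kcal/mol; 0.4 kcal/mol apart, inside the margin; since the margin is the span's longer side, a step beyond the end nearer the median can still lie inside it.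

How often such an estimate holds was counted on some computed cases of the class; for further cases it may hold less often.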